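Question: how high is the barrier for the shift of the methoxy group in `[H]/N=[C:8](/[N:1]=[CH:3]/C)[O:5]C>>C[O:5][CH:3](C)[N:1]=[C:8]=N`, and what does the saddle point look like?

The forecaster could see the two drawn structures, the bonds that change, and the setting of the calculation. It could see no energy, no length and no bond order. The drawings show this much. In `[H]/N=[C:8](/[N:1]=[CH:3]/C)[O:5]C` the methoxy oxygen O5 sits on C8, and N1 links C8 to the imine carbon C3. In `C[O:5][CH:3](C)[N:1]=[C:8]=N` the same oxygen sits on C3, which also carries a methyl group. C3-O5 forms and C8-O5 breaks. N1 stays between the two carbons throughout. The reacting atoms O5, C8, N1 and C3 make up a ring of four atoms at the saddle point.

The forecaster reasoned that a shift through four centres would be costly, since the migrating oxygen would have to bond to two carbons at once with poor overlap. It thought that the lone pairs on oxygen and on N1 could ease the passage. It also thought that the methyl group on C3 should help to carry developing positive charge. Even with this help the forecaster expected the climb to stay demanding. The forecaster judged that reactant and product should lie close in energy, so the saddle point should sit near the midpoint of the path. On the lengths, the forecaster expected both carbon-oxygen contacts to be stretched. It expected the breaking one to be the shorter of the two, since bonding to C8 would be retained longest.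

Now the calculation, beginning with geometry. The bond to be made ends as C3-O5 measuring 1.40 Å at the product end of the path, and the optimised saddle point has C3-O5 measuring 1.86 Å at the transition state. On this distance, the forecast of 1.95 Å for C3-O5 is 0.09 Å longer than the calculated value and counts as a hit. The bond to be given up starts as C8-O5 measuring 1.37 Å at the reactant end of the path, and the same structure shows C8-O5 measuring 1.68 Å at the transition state. The forecast of 1.85 Å for C8-O5 is 0.17 Å longer than the calculated value.

How far have the two bonds come at that point? A word on terms: by bond order is meant the Wiberg bond order in the IAO basis, by charge the IAO charge, at B3LYP-D3(BJ)/def2-SVP. In the calculation, C3-O5 has covered 47% of the way to its product bond order at the transition state, and C8-O5 has covered 44% of the way to its product bond order. As to where the saddle point lies on the path, the blind forecast that the transition state would be central holds: the transition state is central.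

The energy remains. For the convention, what follows is electronic energy at ωB97M-V/def2-TZVP on geometries from B3LYP-D3(BJ)/def2-SVP in the gas phase wherever nothing else is named, with each barrier counted from the minimum at the reactant end of the path. The computed end points differ by a reaction energy in electronic energy between the minima at the two ends of the path at ωB97M-V/def2-TZVP//B3LYP-D3(BJ)/def2-SVP in the gas phase that comes to 0.9 kcal/mol. The climb to the four-atom ring comes out as a barrier in electronic energy above the minimum at the reactant end of the path at ωB97M-V/def2-TZVP//B3LYP-D3(BJ)/def2-SVP in the gas phase that comes to 50.0 kcal/mol. For the height, the blind forecast of 37.0 kcal/mol for the barrier in electronic energy above the minimum at the reactant end of the path at ωB97M-V/def2-TZVP//B3LYP-D3(BJ)/def2-SVP in the gas phase lies 13.0 kcal/mol under the calculated value.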